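Notes to self, the step as drawn: `FC(F)(F)/C=C(Cl)/[CH:6]=[CH:5]\[CH:2]=[CH:4]/[CH3:3]>>FC(F)(F)/C=C(\Cl)[CH2:6]/[CH:5]=[CH:2]\[CH:4]=[CH2:3]`. C3 is the methyl carbon at the end of the chain, joined to C4 and carrying H3. C6 stands at the other end of the diene segment, bonded directly to the carbon that bears the chlorine, and the next carbon along carries the trifluoromethyl group. C4, C2 and C5 bear hydrogen only.

On paper H3 leaves C3 and lands on C6: H3-C3 breaks and H3-C6 forms. C3-C4 rises to a double bond, and so does C2-C5. C4-C2 drops to a single bond, and so does C5-C6.

As drawn, from left to right, this step is a [1,5]-sigmatropic hydrogen shift.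

The forecaster reasoned that the full conjugation of the three double bonds would be interrupted in the product. It reasoned that the saturated C6 would isolate the alkene bearing the chlorine and the trifluoromethyl group. It also reasoned that an internal, more substituted double bond would be traded for a terminal one. The forecaster expected both effects to make the product less stable, so the reaction should be uphill. The forecaster thought that the hydrogen would have to come partly off its carbon in a bridged transition structure with partial radical character. It reasoned that the extra stabilisation of the reactant and the uphill step would put the barrier somewhat above that of a plain hydrocarbon diene.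

Now the energies. Unless something else is named, an energy here is an electronic energy at ωB97M-V/def2-TZVP on geometries from B3LYP-D3(BJ)/def2-SVP in the gas phase, and a barrier is counted from the reactant at its lowest located minimum. The calculation gives a barrier in electronic energy above the reactant at its lowest located minimum at ωB97M-V/def2-TZVP//B3LYP-D3(BJ)/def2-SVP in the gas phase that comes to 38.9 kcal/mol. The blind forecast of 39.0 kcal/mol for the barrier in electronic energy above the reactant at its lowest located minimum at ωB97M-V/def2-TZVP//B3LYP-D3(BJ)/def2-SVP in the gas phase came out 0.1 kcal/mol too high, which counts as a hit.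

Next, the kinds of energy. Zero-point energy is the vibrational energy that a molecule keeps even at absolute zero. Including it, the climb is a barrier in electronic energy with zero-point energy above the reactant at its lowest located minimum at ωB97M-V/def2-TZVP//B3LYP-D3(BJ)/def2-SVP in the gas phase that comes to 36.1 kcal/mol. Enthalpy brings a barrier in enthalpy above the reactant at its lowest located minimum at ωB97M-V/def2-TZVP//B3LYP-D3(BJ)/def2-SVP in the gas phase that comes to 35.2 kcal/mol. Free energy brings a barrier in free energy (harmonic, 1 atm) above the reactant at its lowest located minimum at ωB97M-V/def2-TZVP//B3LYP-D3(BJ)/def2-SVP in the gas phase that comes to 37.5 kcal/mol. Treating the low modes separately yields a barrier in free energy (low modes after Grimme, 1 atm) above the reactant at its lowest located minimum at ωB97M-V/def2-TZVP//B3LYP-D3(BJ)/def2-SVP in the gas phase that comes to 37.2 kcal/mol. The other standard state yields a barrier in free energy (harmonic, 1 M) above the reactant at its lowest located minimum at ωB97M-V/def2-TZVP//B3LYP-D3(BJ)/def2-SVP in the gas phase that comes to 37.5 kcal/mol, and with the low-mode treatment a barrier in free energy (low modes after Grimme, 1 M) above the reactant at its lowest located minimum at ωB97M-V/def2-TZVP//B3LYP-D3(BJ)/def2-SVP in the gas phase that comes to 37.2 kcal/mol.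

Then the level of theory, on unchanged geometries: the barrier in electronic energy above the reactant at its lowest located minimum in the gas phase, always with the saddle point and the minima on both sides as optimised at B3LYP-D3(BJ)/def2-SVP, comes to 36.3 kcal/mol at B3LYP-D3(BJ)/def2-SVP, 41.3 kcal/mol at B3LYP/6-31G(d), 38.9 kcal/mol at M06-2X/6-31G(d) and 38.9 kcal/mol at ωB97M-V/def2-TZVP. Measured against the geometry's own level, in electronic energy in the gas phase, the change from B3LYP-D3(BJ)/def2-SVP to B3LYP/6-31G(d)//B3LYP-D3(BJ)/def2-SVP raises the barrier, counted from the reactant at its lowest located minimum, by 5.0 kcal/mol. In electronic energy in the gas phase, the change from B3LYP-D3(BJ)/def2-SVP to M06-2X/6-31G(d)//B3LYP-D3(BJ)/def2-SVP raises the barrier, counted from the reactant at its lowest located minimum, by 2.6 kcal/mol.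

Last, where the step leads. The path ends with a 1.6 kcal/mol reaction energy in electronic energy between the minima at the two ends of the path at ωB97M-V/def2-TZVP//B3LYP-D3(BJ)/def2-SVP in the gas phase. The geometry level has a 3.9 kcal/mol reaction energy in electronic energy between the minima at the two ends of the path at B3LYP-D3(BJ)/def2-SVP in the gas phase. The two sides show a 1.8 kcal/mol reaction energy in electronic energy between the separate, relaxed molecules of the two sides at ωB97M-V/def2-TZVP//B3LYP-D3(BJ)/def2-SVP in the gas phase. The blind forecast of 7.0 kcal/mol for the reaction energy in electronic energy between the separate, relaxed molecules of the two sides at ωB97M-V/def2-TZVP//B3LYP-D3(BJ)/def2-SVP in the gas phase came out 5.2 kcal/mol too high.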